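The methylthio member: `CO[c:9]1[cH:4][cH:5]c(=O)o[cH:6]1.CS[C:1]#[C:3]C>>CO[C:9]1=[CH:4][C@H:5]2C(=O)O[C@@H:6]1[C:3](C)=[C:1]2SC`

The methoxy member: `CO[c:9]1[cH:4][cH:5]c(=O)o[cH:6]1.CO[C:1]#[C:3]C>>CO[C:9]1=[CH:4][C@@H:5]2C(=O)O[C@H:6]1[C:3](C)=[C:1]2OC`

The two reactions shown share their class: either one, taken from left to right as drawn, is a Diels-Alder reaction of a 2-pyrone with an alkyne.

Same in both reactions: the left-hand side is the pyrone, with its methoxy group on C9, plus an alkyne whose C3 carries a methyl group. The right-hand side is one bicyclic molecule. Two bonds form, C5-C1 and C6-C3, and these make C5 and C6 the bridgeheads. Three two-atom bridges join them: C4 and C9, C1 and C3, and the carbonyl carbon with the ring oxygen. No bond breaks, so nothing is gone from the left-hand side; the other changes are changes of order. C5-C4 and C9-C6 drop to single bonds, C4-C9 rises to a double bond, and C1-C3, a triple bond on the left, drops to a double bond. What differs is the group on C1: the methylthio member has a methylthio group there, joined through sulfur, and the methoxy member has a methoxy group, joined through oxygen, apart from the one on C9. On both sides of each reaction that group stands directly on C1, an atom whose bonds change. On the right-hand side it also stands next to the bridgehead C5.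

Either member's reaction energy is a difference between the separate, relaxed molecules of the two sides: right-hand side less left-hand side; two reaction energies within 1.0 kcal/mol of each other are too close to call; otherwise the more negative one is named as the lower; structures are not part of the comparison: reactants and products are the gas-phase ones in both media; neither the kind of energy nor the level changes: each number is an electronic reaction energy at B3LYP-D3(BJ)/def2-SVP.

The reaction energies in the gas phase are -42.8 kcal/mol (the methylthio member) and -48.4 kcal/mol (the methoxy member); the methoxy member's reaction energy is the lower of the two, by 5.6 kcal/mol.

In a conductor-like polarizable continuum model of acetonitrile the methylthio member shows a reaction energy of -41.0 kcal/mol, the methoxy member one of -46.3 kcal/mol: a difference of 5.3 kcal/mol, and the methoxy member lies lower.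

The difference, the methoxy member's reaction energy less the methylthio member's, is itself a reaction energy: that of a formal exchange, the methoxy member's reaction run forwards and the methylthio member's run backwards.

The step from the gas phase to the conductor-like model of acetonitrile changes the reaction energy of the methylthio member by +1.8 kcal/mol and that of the methoxy member by +2.1 kcal/mol; the difference reads -5.6 kcal/mol in the gas phase and -5.3 kcal/mol in the conductor-like model of acetonitrile and so changes by 0.3 kcal/mol.

In this class, where 533 pairs of 315 reactions are counted, one reaction energy shifts by 2.0 kcal/mol and a pair's difference by 0.5 kcal/mol (median sizes); in eight pairs out of ten the difference changes by 0.9 kcal/mol at most; for the 414 pairs that can be ranked in the gas phase, the ranking in the conductor-like model of acetonitrile is the same in 383, reversed in none and too close to call in 31; this pair is part of that count.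

For one more pair from the class, estimate the difference in the conductor-like model of acetonitrile by the one in the gas phase; eight times out of ten the two lie within 0.9 kcal/mol; the ranking is kept in 383 of 414 ranked pairs; single reaction energies are shifted at least twice as much, 2.0 kcal/mol against 0.5 kcal/mol in the median; the accuracy of the continuum model is not what these counts test.

In this pair the difference changes by 0.3 kcal/mol, within the rule's 0.9 kcal/mol; the methoxy member stays the lower member, in the gas phase and in the conductor-like model of acetonitrile.

How often such an estimate holds was counted on some computed cases of the class; for further cases it may hold less often.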